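`[CH:3]#[N+:9][NH-:1].CO/[CH:2]=[CH:8]\C`

The question is what the exchange of the methoxy group on C2 for a cyano group does to the barrier and to the transition state of this ring closure.

The ring in which the bonds change has five atoms: N1, N9, C3, C8 and C2. In the methoxy member, `[CH:3]#[N+:9][NH-:1].CO/[CH:2]=[CH:8]\C>>CO[C@H:2]1[NH:1][N:9]=[CH:3][C@H:8]1C`, the three-atom unit `[CH:3]#[N+:9][NH-:1]` offers its two ends, C3 and N1, to the two carbons of the double bond in `C/[CH:8]=[CH:2]\OC`, C8 and C2. Two bonds form, C3-C8 and N1-C2, while C8-C2 drops to a single bond and C3-N9 drops to a double bond. The cyano member, `[CH:3]#[N+:9][NH-:1].C/[CH:8]=[CH:2]\C#N>>C[C@H:8]1[CH:3]=[N:9][NH:1][C@H:2]1C#N`, closes the same ring on `C/[CH:8]=[CH:2]\C#N`, with the same methyl group on C8 and a cyano group where the methoxy group stood.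

The group that is changed sits directly on C2, a ring atom that gains a bond, N1-C2. It lies next to C8, the carbon that gains C3-C8. Three things are open. How high is the barrier with each group? Does the change touch N1-C2 alone, or does it reach C3-C8 as well? And where does each member end in energy?

For the energies, what follows is electronic energy at ωB97M-V/def2-TZVP on geometries from B3LYP-D3(BJ)/def2-SVP in the gas phase wherever nothing else is named, with each barrier counted from the separated molecules. On the barrier itself, the calculation finds that from the cyano member to the methoxy member the barrier in electronic energy above the separated molecules at ωB97M-V/def2-TZVP//B3LYP-D3(BJ)/def2-SVP in the gas phase goes up by 1.1 kcal/mol, from 6.3 kcal/mol to 7.4 kcal/mol. Beside this stands a further comparison: the barrier in electronic energy above the separated molecules at B3LYP-D3(BJ)/def2-SVP in the gas phase for the cyano member, 2.6 kcal/mol, and that for the methoxy member, 2.8 kcal/mol, are about the same.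

Each transition state comes next, and for its bonds one convention applies: the bond orders are of Wiberg's kind, in the IAO basis, at B3LYP-D3(BJ)/def2-SVP. As for the position on the path, the transition state is early in both members.

The group sits on C2, and the bond at C2 is the one to take up now. How long is N1-C2 in each member, and how far has it come? In the optimised structures, N1-C2 at the transition state of the methoxy member, 2.75 Å, is longer than that bond at the transition state of the cyano member, 2.50 Å. In bond order, the share of its change in bond order that N1-C2 has made at the transition state of the cyano member, 19%, is larger than that at the transition state of the methoxy member, 13%.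

The other new bond has C8 at one end, the carbon next to C2. Is it touched too? At this bond, C3-C8 at the transition state of the methoxy member, 2.17 Å, is shorter than that bond at the transition state of the cyano member, 2.21 Å. Its bond order gives a further answer: the share of its change in bond order that C3-C8 has made at the transition state of the cyano member, 31%, and that at the transition state of the methoxy member, 30%, are about the same. The two new bonds can also be set against each other: at the transition state of the methoxy member, C3-C8 is further along than N1-C2.

Where the step ends is the remaining question. Each product, `CO[C@H:2]1[NH:1][N:9]=[CH:3][C@H:8]1C` and `C[C@H:8]1[CH:3]=[N:9][NH:1][C@H:2]1C#N`, holds the five-membered ring with a carbon-nitrogen double bond between C3 and N9. For these products, the reaction energy in electronic energy between the separate, relaxed molecules of the two sides at ωB97M-V/def2-TZVP//B3LYP-D3(BJ)/def2-SVP in the gas phase for the cyano member, -62.7 kcal/mol, is higher than that for the methoxy member, -69.9 kcal/mol.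

Which distance at the transition state goes along with the barrier in this pair?

In this pair the lower barrier in electronic energy above the separated molecules at ωB97M-V/def2-TZVP//B3LYP-D3(BJ)/def2-SVP in the gas phase goes with the shorter N1-C2 distance at the transition state.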